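Which bonds change, and between which named atoms, in the step `N#Cc1cccc([C:1](=[CH:7]/[CH:8]=[CH2:11])/[CH:9]=[CH:10]\[CH3:3])c1>>N#Cc1cccc([C:1](/[CH:7]=[CH:8]\[CH3:11])=[CH:9]/[CH:10]=[CH2:3])c1`, and what barrier does the calculation find for it? The hydrogen H3 sits on C3, the carbon of a methyl group attached to C10, and the carbon that receives it, C11, is the methylene end of a vinyl group attached to C7. C1, the middle carbon of the seven-carbon chain, carries a phenyl ring with a cyano group meta to C1. The step drawn here, read from left to right, is a [1,7]-sigmatropic hydrogen shift.

The reactant is an open-chain triene with its carbons in the sequence C3, C10, C9, C1, C7, C8, C11. Its three double bonds lie between C10 and C9, between C1 and C7, and between C8 and C11. One bond forms, H3-C11, and one breaks, H3-C3. The six carbon-carbon bonds of the chain all change order. C3-C10 rises to a double bond, C9-C1 rises to a double bond and C7-C8 rises to a double bond. C10-C9 drops to a single bond, C1-C7 drops to a single bond and C8-C11 drops to a single bond. No bond of the phenyl ring or the cyano group is among those that change. In the product, C11 is the carbon of a methyl group with the former H3 among its three hydrogens, and C3 is a methylene end with two hydrogens. Stripped of its labels, the product is the plain structure of the reactant, `C=C/C=C(\C=C/C)c1cccc(C#N)c1`.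

Both barriers are electronic energies in the gas phase, counted from the reactant at its lowest located minimum, on geometries from B3LYP-D3(BJ)/def2-SVP. This step's barrier is 20.8 kcal/mol at B3LYP-D3(BJ)/def2-SVP and 22.8 kcal/mol at B3LYP-D3(BJ)/def2-TZVP: it moves by +2.0 kcal/mol. The class's own record, 151 steps computed alike: a median move of +2.1 kcal/mol, eight of ten from +1.8 kcal/mol to +2.7 kcal/mol: this step lies inside that span. A next step of this class computed alike: its barrier at B3LYP-D3(BJ)/def2-SVP plus the class's median, give or take 0.6 kcal/mol, is what to expect at B3LYP-D3(BJ)/def2-TZVP: it held in eight of ten or more of these steps. For this step too the sum came within the allowance: 22.9 kcal/mol, 0.1 kcal/mol from its barrier at B3LYP-D3(BJ)/def2-TZVP.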